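Which bonds have to be made and broken in `CCC(C)(C)[S@H+:2][Si-:9](C)C>>CCC(C)(C)[S:2][SiH:9](C)C`, with S2, H2 and Si9 as the named atoms?

As drawn, from left to right, this step is a shift of a hydrogen from sulfur to silicon in the Lewis adduct of a silylene with a single thiol molecule, the second half of the insertion into the S-H bond, computed in the gas phase.

Si9-H2 is the new bond on the product side, and S2-H2 is gone.

What is the molecule on the left? In `CCC(C)(C)[SH+:2][Si-:9](C)C` there are two formal charges of opposite sign, plus on S2 and minus on Si9, and the net charge of the molecule is zero. S2 carries H2 and a tert-pentyl group, attached through its tertiary carbon, and a single bond joins it to Si9. Si9 carries two methyl groups and has three bonds as drawn.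

What is the molecule on the right? In `CCC(C)(C)[S:2][SiH:9](C)C` no atom has a formal charge. S2 has two bonds as drawn, and Si9 has four, with the former H2 among them.

Throughout this class one molecule becomes another; everything here is at B3LYP-D3(BJ)/def2-SVP in the gas phase, the geometries and harmonic frequencies too; a reaction energy here is the product side's energy less the reactant side's, taken between the reactant and the product, each at its lowest located minimum; 298.15 K, every species an ideal gas at 1 atm; the entropy term means minus the temperature times the entropy of the product side less that of the reactant side, so lost entropy shows as a plus.

The electronic reaction energy of this step, -50.9 kcal/mol, becomes -49.2 kcal/mol in free energy: the correction amounts to +1.7 kcal/mol.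

The entropy term alone comes to +1.2 kcal/mol: as many molecules leave as entered, and what changes is mostly vibration; zero-point energy and thermal enthalpy make up the other +0.5 kcal/mol of the correction.

Across all classes, over 17,607 computed steps in which one molecule becomes another (none larger than 26 non-hydrogen atoms), the correction has a median of +0.1 kcal/mol, and four in five lie between -1.6 kcal/mol and +3.1 kcal/mol; for any such step of a class not counted here the rule by the count of molecules lets the electronic reaction energy stand as the estimate; margin 3.0 kcal/mol.

Taken by itself, this class has 141 counted steps with a median correction of +1.3 kcal/mol, and +0.5 kcal/mol to +2.2 kcal/mol holds four in five; this step's own correction lies inside that range.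

With the class known, add 1.3 kcal/mol to a further step's electronic reaction energy to get the one in free energy, with a margin of 0.9 kcal/mol, that range's farthest reach from its median, which covers at least four in five of the counted steps; it is the correction's spread that the margin measures: how accurate the reaction energy is at this level is another matter; the class's margin, 0.9 kcal/mol, is more than half of its median correction's 1.3 kcal/mol: the class's rule tells the sign of the correction rather than its size.

Here the rule by the count of molecules leaves -50.9 kcal/mol as it stands, and the calculation gives -49.2 kcal/mol: a gap of 1.7 kcal/mol, inside that rule's margin of 3.0 kcal/mol.

With the class's median instead, -50.9 kcal/mol plus 1.3 kcal/mol makes -49.6 kcal/mol, 0.4 kcal/mol away from the computed -49.2 kcal/mol, inside the class's margin of 0.9 kcal/mol; the nearer estimate is the class's.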